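Let us stand at the reactant end of the path and look at what you have in hand. One partner is propene, `C[CH:1]=[CH2:4]`, with the carbon-carbon double bond between C1 and C4. The other is `C[CH2:3][C:7]1(N)C[NH:2]1`, a ring of three atoms that holds N2, C7 and one methylene carbon. C7 carries an amino group and an ethyl group, and the ethyl carbon next to the ring is C3, which bears H3. The product is `C[CH:1]([CH3:4])[NH:2]C/[C:7](N)=[CH:3]/C`, an open chain.

Which bonds have to change to get there? Read them off the two drawings. N2-C7 breaks, and with it the small ring opens. C1-N2 forms, so the nitrogen ends up on the inner carbon of propene. C3-H3 breaks and C4-H3 forms, so the hydrogen passes from the ethyl group to the methylene end of propene. C7-C3 rises to a double bond, and C1-C4 drops to a single bond. Count the reacting atoms round: C1, N2, C7, C3, H3, C4. They make a ring of six atoms at the transition state.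

That leaves you with the open questions. Do these bonds change one after the other, and if so, which goes when? Where on the path does the transition state lie? How high is it?

Two conventions are needed for the walk: bond orders are Wiberg bond orders in the IAO basis. And for the energies, barriers are counted from the complex of the two partners; unless something else is named they are given in electronic energy, in the gas phase, at B3LYP-D3(BJ)/def2-SVP.

Now take a point close to the reactant end and look at the ring bond and at the two gaps between the partners. The calculation gives the following state of the molecule: 2% into the stretch of the path in which the bonds change, the electronic energy at B3LYP-D3(BJ)/def2-SVP in the gas phase stands at 20.2 kcal/mol above the complex of the two partners; C4-H3 is 2.32 Å long (bond order 0.01), C1-N2 is 2.60 Å long (0.03), C3-H3 is 1.10 Å long (0.93), N2-C7 is 1.72 Å long (0.78).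

What to ask next is the sequence. Start with the ring bond and the new bond to nitrogen: along the path N2-C7 changes before C1-N2. Then set the ring bond beside the hydrogen's old bond: along the path C3-H3 lags behind N2-C7. And the two bonds of the hydrogen itself? Here the calculation finds that along the path C3-H3 and C4-H3 change together.

Where is the top? According to the calculation, the transition state lies at 70% of the stretch of the path in which the bonds change. Is there any resting place on the way? The calculation finds that the path has a single stage.

How high is the top? The calculation gives a 52.1 kcal/mol barrier in electronic energy above the complex of the two partners at B3LYP-D3(BJ)/def2-SVP in the gas phase. With the energy taken again on the same geometry, it gives a 62.7 kcal/mol barrier in electronic energy above the complex of the two partners at ωB97M-V/def2-TZVP//B3LYP-D3(BJ)/def2-SVP in the gas phase.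

Finally, go to the product end and look at the same four bonds once again, above all at where H3 now sits and how N2 stands to its two carbons. There the calculation shows that 97% into the stretch of the path in which the bonds change, the electronic energy at B3LYP-D3(BJ)/def2-SVP in the gas phase stands at 12.9 kcal/mol above the complex of the two partners; C4-H3 is 1.09 Å long (bond order 0.90), C1-N2 is 1.79 Å long (0.90), C3-H3 is 1.90 Å long (0.05), N2-C7 is 2.38 Å long (0.04).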